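`CC(C)/[CH:7]=[S+:3]/[O-:2].CN(C)C(=O)[CH:9]=[CH2:6]>>CC(C)[C@H:7]1[S:3][O:2][C@H:9](C(=O)N(C)C)[CH2:6]1`

`CC(C)/[CH:7]=[S+:3]/[O-:2].Fc1c(F)c(F)c([CH:9]=[CH2:6])c(F)c1F>>CC(C)[C@H:7]1[S:3][O:2][C@H:9](c2c(F)c(F)c(F)c(F)c2F)[CH2:6]1`

Read from left to right, both reactions drawn here are of one class: each is a 1,3-dipolar cycloaddition of a sulfine (a thiocarbonyl oxide) to an alkene.

Only the group on C9 differs between the two reactions. In the dimethylcarbamoyl member that group is an amide unit: its carbonyl carbon is bonded to C9, and its nitrogen carries two methyl groups. In the pentafluorophenyl member it is a six-membered carbon ring, joined to C9 through one ring carbon, with a fluorine on each of the other five. Both members start from one sulfine, whose chain C7, S3, O2 has a positive formal charge on S3 and a negative one on O2, a double bond between C7 and S3, and an isopropyl group and a hydrogen on C7. The alkene partner in each member has a terminal methylene carbon, C6, double-bonded to C9, which also bears one hydrogen. In both members two bonds form: C7-C6 joins the methylene end of the alkene to the carbon end of the sulfine, and O2-C9 joins the oxygen end to the substituted alkene carbon. C7-S3 drops to a single bond, and C6-C9 drops to a single bond. The changed group stands directly on C9, an atom of a new bond. Each product is a neutral, saturated five-membered ring running C7, S3, O2, C9, C6, with sulfur and oxygen adjacent; it holds the isopropyl group on C7 and the changed group on C9, and these two ring carbons are drawn as stereocentres.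

The numbers compared are electronic energies in the gas phase; both levels use one set of geometries, optimised at B3LYP-D3(BJ)/def2-SVP; two barriers that lie 1.0 kcal/mol or less apart count as too close to call; the two barriers have the same kind of zero: the separated molecules. Each member's transition state is the exo one; the endo paths are not compared here.

At M06-2X/def2-TZVP the barrier is 12.9 kcal/mol for the dimethylcarbamoyl member and 16.5 kcal/mol for the pentafluorophenyl member; the gap is 3.6 kcal/mol, and the lower barrier is the dimethylcarbamoyl member's.

The dimethylcarbamoyl member comes to a barrier of 13.4 kcal/mol at ωB97M-V/def2-TZVP, the pentafluorophenyl member to one of 16.7 kcal/mol; between the two lies a gap of 3.3 kcal/mol, the dimethylcarbamoyl member being the lower.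

With the change of level the dimethylcarbamoyl member's barrier moves by +0.5 kcal/mol and the pentafluorophenyl member's by +0.2 kcal/mol; taken as the pentafluorophenyl member's barrier less the dimethylcarbamoyl member's, the gap is +3.6 kcal/mol at M06-2X/def2-TZVP and +3.3 kcal/mol at ωB97M-V/def2-TZVP, a move of 0.3 kcal/mol.

With 481 pairs of 378 reactions of this class counted, the sizes of the moves have these medians: 0.3 kcal/mol for a barrier, 0.2 kcal/mol for a gap; for eight of ten gaps the move is 0.4 kcal/mol or less; among the 337 pairs with a called gap at M06-2X/def2-TZVP the order is the same at ωB97M-V/def2-TZVP for 320, the other way round for none and too close to call for 17; this pair is one of those counted.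

Turning to a further pair of the class, the gap at ωB97M-V/def2-TZVP is estimated as the gap at M06-2X/def2-TZVP, plus or minus 0.4 kcal/mol in eight cases of ten; a barrier by itself moves by 0.3 kcal/mol in the median, more than a gap (0.2 kcal/mol) but less than twice as far; the 0.4 kcal/mol comes from the spread of the gaps' moves and says nothing of the error of either level.

With 0.3 kcal/mol, the move of this pair's gap lies within the allowance of 0.4 kcal/mol; the dimethylcarbamoyl member has the lower barrier at M06-2X/def2-TZVP and at ωB97M-V/def2-TZVP alike: the order holds.

How often such an estimate holds was counted on some computed cases of the class; for further cases it may hold less often.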